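What barrier and what lengths of the changing bonds belong to the step `c1c(ccc(C(C)(C)C)c1)CNC(=O)c1n(C)nc([c:4]1[Cl:7])CC(F)(F)F.[O-:9][c:3]1ccc(cc1)F>>FC(Cc1[c:4](c(n(n1)C)C(=O)NCc1ccc(cc1)C(C)(C)C)[O:9][c:3]1ccc(cc1)F)(F)F.[Cl-:7]`?

The forecaster thought that C4 would be the least electrophilic position of the pyrazole, because the ring should be electron-rich and the pyrrole-type nitrogen would push density there. It expected negative charge on the ring to have only modest places to go. The forecaster reasoned that the carboxamide carbonyl could accept some of that charge, that the imine-type nitrogen would help and that the trifluoroethyl group would add a small inductive pull. It expected these aids to help only in part. The forecaster also expected the amide hydrogen to bind the phenoxide oxygen strongly in the gas phase, and it reasoned that part of this binding would have to weaken during the attack. It judged the phenoxide to be a delocalized and fairly weak nucleophile. Each of these points should add to the barrier. For the geometry, a poorly activated ring should give a transition state with both bonds substantially engaged. The forecaster expected C4-O9 to be well formed but long there. It expected C4-Cl7 to be stretched, because chloride would be a good leaving group and would depart as soon as the ring had to hold the charge.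

The drawing shows an attack of an anion on an aromatic carbon that carries a halogen. In the reactants, C4 of the pyrazole ring carries Cl7, and O9 is the anionic oxygen on C3 of the 4-fluorophenoxide. The ring neighbours of C4 bear the trifluoroethyl group and the carboxamide group. In the products, O9 bridges C4 and C3, and Cl7 stands alone as chloride. The C4-O9 bond forms and the C4-Cl7 bond breaks.

The neural network potential OrbMol v2 produced both energies and geometries. Counting starts at the complex of both partners, with gas-phase electronic energy. The step has a barrier of 34.0 kcal/mol. The blind guess of 33.0 kcal/mol for the barrier ended up 1.0 kcal/mol too low. The step as a whole carries a -15.1 kcal/mol reaction energy, from one end of the path to the other, with the products together as one complex. A single arrangement and conformer of the partners was followed, and a lower one is not ruled out.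

Now the structure of the saddle point. The charges and the Wiberg bond orders were computed with GFN2-xTB. The 4-fluorophenoxide has given up electron density at the saddle point, and the substrate has taken up electron density at the saddle point. Around O9 the calculation gives a bond order of 1.17 for C3-O9 in the transition structure and a bond order of 0.49 for C4-O9. The product has C4-O9 at 1.36 Å at the path's product end, and the optimised saddle point shows a C4-O9 separation of 1.75 Å in the transition structure. The guess of 1.80 Å for C4-O9 proved 0.05 Å too long. On the chlorine side the computed structure carries a bond order of 0.84 for C4-Cl7. The reactant has C4-Cl7 at 1.71 Å at the reactant end, and the saddle point has a C4-Cl7 distance of 1.84 Å in the transition state. The guess of 2.15 Å for C4-Cl7 came out 0.31 Å too long. The potential was fitted to ωB97M-V/def2-TZVPD. One shift fitted to DFT on steps of this kind lowered the energy of the saddle point by three tenths of a kcal/mol. Not drawn is a hydrogen bond at the start, from a hydrogen on nitrogen of the substrate to O9.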